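The bonds to be made and the double bonds to be given up all carry atom labels in the drawing: `CC[C:6]1=[CH:1][CH:7]=[CH:3]C1.C[N:2]=[CH2:9]>>CC[C@@:6]12C[C@@H:3]([CH:7]=[CH:1]1)[N:2](C)[CH2:9]2`. As drawn, from left to right, this step is a hetero-Diels-Alder reaction of a diene with a heterodienophile.

The new bonds are C6-C9, between two carbons, and C3-N2, between carbon and nitrogen. C6-C1 drops to a single bond, C7-C3 drops to a single bond, and C9-N2 drops to a single bond as well. C1-C7 rises to a double bond, the one double bond in the product.

On the left, `CC[C:6]1=[CH:1][CH:7]=[CH:3]C1` is a five-membered carbon ring, a cyclopentadiene with an ethyl group on C6. Its diene ends are C6 and C3, and an unlabelled ring methylene links those two atoms. Beside it, `[CH2:9]=[N:2]C` is a small imine: C9 is a bare methylene end, and N2 carries a methyl group.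

On the right, `CC[C@:6]12[CH:1]=[CH:7][C@H:3](C1)[N:2](C)[CH2:9]2` is a single bicyclic amine. A new six-membered ring runs through C6, C1, C7, C3, N2 and C9, and the old ring methylene now spans it as a one-carbon bridge. C6 is a bridgehead bearing the ethyl group and no hydrogen, C3 is the other bridgehead with one hydrogen, and N2 is a tertiary amine nitrogen. Both bridgeheads are stereocentres as drawn.

Everything here is at B3LYP-D3(BJ)/def2-SVP in the gas phase, the geometries and harmonic frequencies too; in this class two molecules become one; both reaction energies are differences between the separate, relaxed molecules of the two sides, product side less reactant side; free energies are for ideal gases at 298.15 K, each species at 1 atm. In electronic energy the reaction energy is -18.2 kcal/mol, in free energy 0.5 kcal/mol: this step's correction comes to +18.7 kcal/mol. By itself the entropy term is +15.2 kcal/mol: of two molecules' translation and rotation only one molecule's is left in the product; the rest of the correction, +3.5 kcal/mol, is zero-point energy and thermal enthalpy. Taking every class together, over 22,021 computed steps in which two molecules become one, none larger than 28 non-hydrogen atoms, the corrections centre on a median of +18.1 kcal/mol, with four in five between +16.1 kcal/mol and +19.7 kcal/mol; for a similar step of a class not counted here: add 18.1 kcal/mol to its electronic reaction energy; margin 2.0 kcal/mol. That margin comes from the classes counted, most of them cycloadditions, and does not hold for every class: many steps that join two molecules add only about 15 kcal/mol. Set apart as this class, 648 counted steps show a median correction of +18.7 kcal/mol, with +17.1 kcal/mol to +19.4 kcal/mol for four in five; this step lies inside that range. On a further step of the class the estimate of the reaction energy in free energy is its electronic reaction energy plus 18.7 kcal/mol, give or take 1.6 kcal/mol, that range's farthest reach from its median; the two margins come from how far the corrections scatter; the error of the level itself is in neither. For this step the coarser estimate is -0.1 kcal/mol, the computed value 0.5 kcal/mol: 0.6 kcal/mol away, inside the coarser rule's margin of 2.0 kcal/mol. The class's rule on this step: -18.2 kcal/mol plus 18.7 kcal/mol gives 0.5 kcal/mol, which is the computed value to the tenth; here the class's rule comes nearer.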